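Which bonds change in the step `COC(=O)[C:9]1=[CH:5]C[CH:3]=[CH:6]1.C[CH:8]=[O:4]>>COC(=O)[C:9]1=[CH:6][C@H:3]2C[C@@H:5]1[O:4][C@H:8]2C`, and where does this step stand within its class?

On the left-hand side, the ester group sits on C9, an inner carbon of the diene, and C9 is bonded to C5 and C6. C3 and C5 each carry one hydrogen and are both bonded to the ring methylene, and C6 carries one hydrogen. The aldehyde carbon C8 bears a methyl group and a hydrogen, and O4 is bonded to C8 alone.

The step drawn here, read from left to right, is a hetero-Diels-Alder reaction of a diene with a heterodienophile.

The diene is a cyclopentadiene bearing a methyl ester, with C9-C5 and C3-C6 drawn double and C6-C9 drawn single. The heterodienophile is acetaldehyde, with C8-O4 as its carbon-oxygen double bond. The one product is a bridged bicycle, drawn with a set configuration at C3, C5 and C8.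

Two bonds form: C3-C8 joins a ring carbon to the aldehyde carbon, and C5-O4 joins a ring carbon to the aldehyde oxygen. C9-C5, C3-C6 and C8-O4 each drop to a single bond, and C6-C9 rises to a double bond. C3 and C5 are the bridgeheads of the product. The methylene is its one-carbon bridge, C6 and C9 make up its unsaturated bridge, and C8 and O4 make up its third bridge, with O4 as an ether oxygen between C5 and C8.

One set of geometries, optimised at B3LYP-D3(BJ)/def2-SVP, serves both levels; each reaction energy is taken between the separate, relaxed molecules of the two sides; all energies are electronic energies in the gas phase. At B3LYP-D3(BJ)/def2-SVP this step's reaction energy is -9.4 kcal/mol; at B3LYP-D3(BJ)/def2-TZVP it is -3.2 kcal/mol; that is a shift of +6.2 kcal/mol. In this class, with 648 steps counted, the median shift is +6.6 kcal/mol, with eight of ten between +4.2 kcal/mol and +7.8 kcal/mol; this step is among those counted and lies inside that span. For a further step of this class, the class's rule gives its reaction energy at B3LYP-D3(BJ)/def2-TZVP as the one at B3LYP-D3(BJ)/def2-SVP plus 6.6 kcal/mol, with a margin of 2.4 kcal/mol, as far as that span reaches from the median; the margin is on the shift between the two levels alone, not on how accurate either level is. On this step: -9.4 kcal/mol plus 6.6 kcal/mol gives -2.8 kcal/mol; the calculation at B3LYP-D3(BJ)/def2-TZVP has -3.2 kcal/mol, a gap of 0.4 kcal/mol, inside the margin. This step's reaction energy is better taken from ωB97M-V/def2-TZVP, which on the same geometries gives -11.4 kcal/mol.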